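`CO[C:5]([CH:6]=[CH2:8])=[CH2:2].O=[N+]([O-])[CH:9]=[CH2:4]`

Start with the drawings. Both reactions use the same diene, `[CH2:8]=[CH:6][C:5](=[CH2:2])OC`, with a methoxy group on its inner carbon C5 and methylene ends at C2 and C8. Its partner is a monosubstituted alkene whose methylene end is C4 and whose other carbon, C9, bears the one group that varies: a nitro group in `[CH2:4]=[CH:9][N+](=O)[O-]`, a dimethylcarbamoyl group in `[CH2:4]=[CH:9]C(=O)N(C)C`. Two bonds form, C8-C9 and C2-C4, and the product is a six-membered ring. The varied group stands directly on C9, an atom that gains a bond.

What should such a group do to the barrier? The forecaster reasoned that the two members would differ only in how strongly the group on C9 draws electrons out of the C4-C9 double bond. It expected the nitro group to pull by induction and to lower the empty orbital of the alkene sharply. The forecaster thought the dimethylcarbamoyl group would be a much weaker activator. The forecaster argued that the nitrogen lone pair would donate back into the carbonyl and blunt its pull on the alkene. The forecaster concluded that the nitro member would have the lower barrier, and it expected a large margin between the two.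

What follows is electronic energy at ωB97M-V/def2-TZVP on geometries from B3LYP-D3(BJ)/def2-SVP in the gas phase wherever nothing else is named, with each barrier counted from the separated molecules. Each member's transition state is the exo one; the endo paths are not compared here. On the ordering of the two barriers, the blind forecast that the nitro member would have the lower barrier holds: the barrier in electronic energy above the separated molecules at ωB97M-V/def2-TZVP//B3LYP-D3(BJ)/def2-SVP in the gas phase for the dimethylcarbamoyl member, 17.8 kcal/mol, is higher than that for the nitro member, 15.6 kcal/mol. The blind forecast of 7.0 kcal/mol for the gap by which the nitro member would lie below the other, both barriers taken in electronic energy above the separated molecules at ωB97M-V/def2-TZVP//B3LYP-D3(BJ)/def2-SVP in the gas phase, came out 4.8 kcal/mol too large. Put as one difference in the calculation, the barrier in electronic energy above the separated molecules at ωB97M-V/def2-TZVP//B3LYP-D3(BJ)/def2-SVP in the gas phase of the nitro member lies 2.2 kcal/mol below that of the dimethylcarbamoyl member.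

The transition states come next. The bond to ask about is C8-C9, which reaches the carbon bearing the group. By bond order is meant the Wiberg bond order in the IAO basis, by charge the IAO charge, at B3LYP-D3(BJ)/def2-SVP. In the calculation, the share of its change in bond order that C8-C9 has made at the transition state of the dimethylcarbamoyl member, 25%, is larger than that at the transition state of the nitro member, 18%.

How do the two new bonds stand against each other within each member? At the transition state of the nitro member, C2-C4 is further along than C8-C9, and at the transition state of the dimethylcarbamoyl member, C8-C9 is less advanced than C2-C4. The two members are about the same in the share of its change in bond order that C2-C4 has made, the charge on C8, the charge on C2 and the charge on C4, all at the transition state.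

What of the carbon that carries the group? The charge on C9 at the transition state of the dimethylcarbamoyl member, -0.24 e, is more negative than that at the transition state of the nitro member, -0.16 e.

Where on the path do the two saddle points stand? The transition state is early in both members.

Where does the step end? The reaction energy in electronic energy between the separate, relaxed molecules of the two sides at ωB97M-V/def2-TZVP//B3LYP-D3(BJ)/def2-SVP in the gas phase for the dimethylcarbamoyl member, -47.8 kcal/mol, is higher than that for the nitro member, -51.5 kcal/mol.

Does the pair of barriers look different on the method that made the geometries? The barrier in electronic energy above the separated molecules at B3LYP-D3(BJ)/def2-SVP in the gas phase for the nitro member, 7.7 kcal/mol, is lower than that for the dimethylcarbamoyl member, 10.6 kcal/mol.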